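`c1ccc([C@@H:2]2[CH:5]=[CH:1][CH2:3][N:9]=[N:6]2)nc1`

Let me start with what stays put. Each starting molecule is a six-membered ring with two nitrogens side by side. I go round it: C2, C5, C1, C3, N9, N6. The drawn double bonds are C5-C1 and N9-N6. Both reactions run the same way: `c1ccc([C@@H:2]2[CH:5]=[CH:1][CH2:3][N:9]=[N:6]2)nc1>>c1ccc(/[CH:2]=[CH:5]\[CH:1]=[CH2:3])nc1.[N:6]#[N:9]` and `c1cc([C@@H:2]2[CH:5]=[CH:1][CH2:3][N:9]=[N:6]2)co1>>c1cc(/[CH:2]=[CH:5]\[CH:1]=[CH2:3])co1.[N:6]#[N:9]`. C2-N6 breaks. C3-N9 breaks. C2-C5 rises to a double bond, C1-C3 rises to a double bond, N9-N6 rises to a triple bond, and C5-C1 drops to a single bond. The two nitrogens leave as a nitrogen molecule, and a diene stays behind.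

Now the one change. It is the group on C2: the 2-pyridyl group in `[CH:1]1=[CH:5][C@@H:2](c2ccccn2)[N:6]=[N:9][CH2:3]1`, the 3-furyl group in `[CH:1]1=[CH:5][C@@H:2](c2ccoc2)[N:6]=[N:9][CH2:3]1`. C2 loses a bond in this step, so the group sits directly on a reacting atom. C3, at the other breaking bond, carries two hydrogens and no group.

That gives me my questions. How high is each barrier? What charge sits on C2 at the saddle point? What happens at the other reacting atoms? How evenly do the two breaking bonds change? Where does each reaction end?

I take the barrier now, and I need the convention for it. Barriers are counted from the reactant at its lowest located minimum; unless something else is named they are given in electronic energy, in the gas phase, at ωB97M-V/def2-TZVP//B3LYP-D3(BJ)/def2-SVP. In the calculation, going from the 3-furyl member to the 2-pyridyl member raises the barrier in electronic energy above the reactant at its lowest located minimum at ωB97M-V/def2-TZVP//B3LYP-D3(BJ)/def2-SVP in the gas phase by 3.0 kcal/mol, from 12.9 kcal/mol to 15.9 kcal/mol.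

Next I look at each saddle point, and I fix the terms for that. The charges are IAO charges and the bond orders are of Wiberg's kind, in the IAO basis, at B3LYP-D3(BJ)/def2-SVP. Where on the path does it stand? Computed, the transition state is early in both members.

I begin at C2, the carbon that bears the group and the carbon end of C2-N6. The optimised structures carry -0.12 e on C2 at the transition state of the 2-pyridyl member, and beside it -0.10 e on C2 at the transition state of the 3-furyl member.

Now the rest of the reacting atoms, C3 and the two nitrogens, and the progress of the breaking bonds. Here the two members are about the same in the mean share of their change in bond order that the two breaking bonds have made, the charge on C3, the charge on N9 and the charge on N6, all at the transition state.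

How evenly do C2-N6 and C3-N9 change in each member? I put the two saddle points side by side: the synchronicity at the transition state of the 3-furyl member, 0.82, is larger than that at the transition state of the 2-pyridyl member, 0.71.

Then the far end of the step. The products are the diene `C=C/C=C\c1ccccn1` or the diene `C=C/C=C\c1ccoc1`, each with the nitrogen molecule. On that side, the reaction energy in electronic energy between the separate, relaxed molecules of the two sides at ωB97M-V/def2-TZVP//B3LYP-D3(BJ)/def2-SVP in the gas phase for the 2-pyridyl member, -37.5 kcal/mol, is higher than that for the 3-furyl member, -39.5 kcal/mol.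

One pair of barriers remains for me to read. The calculation adds that the barrier in electronic energy above the reactant at its lowest located minimum at B3LYP-D3(BJ)/def2-SVP in the gas phase for the 3-furyl member, 8.5 kcal/mol, and that for the 2-pyridyl member, 9.3 kcal/mol, are about the same.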